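What does the step `COC(=O)c1ccc([C@@H:3]2[CH:7]=[CH:9][CH2:5][S@@:1](=O)[O:8]2)cc1>>COC(=O)c1ccc(/[CH:3]=[CH:7]/[CH:9]=[CH2:5])cc1.O=[S:1]=[O:8]` do to its bonds, and what stands on each side of it?

C5-S1 and C3-O8 break. C5-C9 rises to a double bond, C7-C3 rises to a double bond and O8-S1 rises to a double bond, while C9-C7 drops to a single bond. The step drawn here, read from left to right, is a retro-hetero-Diels-Alder loss of sulfur dioxide from a sultine to a diene.

The reactant is a ring of six atoms: S1, O8, C3, C7, C9 and C5. S1 is bonded to O8 and to C5, and it carries one further oxygen through a double bond. C7 and C9 are joined by the one carbon-carbon double bond of the ring, and each of them bears one hydrogen. C5 is a methylene group between C9 and S1. C3 bears one hydrogen, O8 and a benzene ring, and that benzene ring carries a methyl ester group para to C3. C3 and S1 are both stereocentres as drawn.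

The product side holds two separate molecules. One is the open-chain diene, a chain of four carbons running C3, C7, C9, C5. C5 is its methylene end, and C3 at the other end bears one hydrogen and the benzene ring with its ester group. The double bond between C3 and C7 is drawn trans. The other molecule is sulfur dioxide, in which S1 bears O8 and the second oxygen of the reactant, each through a double bond.

The two levels differ in how the energy is computed, not in the structures: the geometries are those of B3LYP-D3(BJ)/def2-SVP; each reaction energy is taken between the separate, relaxed molecules of the two sides; electronic energies in the gas phase are used throughout. For this step the calculation gives a reaction energy of 1.5 kcal/mol at B3LYP/def2-SVP and of 9.1 kcal/mol at B3LYP-D3(BJ)/def2-SVP; that is a shift of +7.6 kcal/mol. In this class, with 326 steps counted, shifts run from +6.0 kcal/mol to +8.9 kcal/mol in eight cases of ten, with a median of +7.7 kcal/mol; among those counted, this step lies inside that span. With a further step of this class in hand, add 7.7 kcal/mol to the value at B3LYP/def2-SVP, and the result estimates that step's reaction energy at B3LYP-D3(BJ)/def2-SVP, allowing 1.7 kcal/mol (how far that span reaches from its median); the margin is on the shift between the two levels alone, not on how accurate either level is. This step by the rule: 1.5 kcal/mol plus 7.7 kcal/mol comes to 9.2 kcal/mol; at B3LYP-D3(BJ)/def2-SVP the calculation gives 9.1 kcal/mol; the two values lie 0.1 kcal/mol apart, inside the margin.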